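`c1cncc(/[CH:3]=[CH:4]\[CH2:7][SiH3:1])c1`

A pyridine ring sits on C3 and a silyl group on C7 in the step `c1cncc(/[CH:3]=[CH:4]\[CH2:7][SiH3:1])c1>>c1cncc([C@@H:3]([SiH3:1])[CH:4]=[CH2:7])c1`. The step drawn here, read from left to right, is a 1,3-silyl shift of an allylsilane. The reactant is a neutral molecule in which a three-carbon chain, C3, C4 and C7, is attached to the pyridine ring at the carbon meta to the ring nitrogen. C3 and C4 are joined by a double bond, and each of these two carbons bears one hydrogen. As drawn, that double bond is cis: the pyridine ring on C3 and the carbon C7 on C4 stand on the same side of it. C7 is a saturated methylene carbon with two hydrogens, bonded to C4 and to Si1. Si1 carries three hydrogens, and C7 is its fourth neighbour. Between the two structures the silicon changes its carbon partner: the Si1-C7 bond breaks and the Si1-C3 bond forms. The two carbon-carbon bonds of the chain exchange roles: C4-C3 drops to a single bond and C7-C4 rises to a double bond. The product is an isomer of the reactant and is neutral as well. New in it are a stereocentre at C3, which now bears the pyridine ring, Si1, one hydrogen and C4, and a terminal vinyl group with C7 as its methylene end. Each carbon keeps its hydrogens, Si1 is four-coordinate on both sides of the arrow, and the six-membered pyridine ring is the same in both structures. Gas phase, electronic energies, barriers from the reactant at its lowest located minimum; the geometries come from B3LYP-D3(BJ)/def2-SVP. From B3LYP-D3(BJ)/def2-SVP to ωB97M-V/def2-TZVP this step's barrier goes from 48.7 kcal/mol to 48.7 kcal/mol: by 0.0 kcal/mol. Eight of ten of the 135 steps of its class computed alike show a move between -2.7 kcal/mol and 0.0 kcal/mol, with a median of -1.4 kcal/mol: this step lies at the upper edge of that span. For a next step of this class computed alike: add the class's median to the barrier at B3LYP-D3(BJ)/def2-SVP and allow for 1.4 kcal/mol: in eight of ten or more of these steps the sum lay that near the barrier at ωB97M-V/def2-TZVP. On this step itself 48.7 kcal/mol with the median added gives 47.3 kcal/mol, 1.4 kcal/mol from the 48.7 kcal/mol at ωB97M-V/def2-TZVP: within that allowance; with nothing added the two barriers lie 0.0 kcal/mol apart; this step is one of the 135 steps counted.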